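A hemiacetal with an aldehyde beside it, and a formate ester with an alcohol on the other side: the forecaster thought at once that many bonds would have to change in one go. I want to retrace that reasoning and then set the calculation beside it.

I look at the structures myself. The reactant is `C[CH:8](C)CO[CH:7]([OH:10])[CH:3]=[O:5]`. The product is `C[C:8](C)(CO[CH:7]=[O:10])[CH2:3][OH:5]`. I read off the changes. C3-C7 breaks. C8-C3 forms. C8-H8 breaks and C3-H8 forms. O10-H10 breaks and O5-H10 forms. C7-O10 rises to a double bond. C3-O5 drops to a single bond. That makes six bonds formed or broken and two that change their order.

Now the forecaster's argument. The forecaster reasoned that cutting a carbon-carbon bond and a tertiary carbon-hydrogen bond would find no delocalised charge to lean on. It reasoned that the two methyl groups on C8 would get in the way of C3, and, mistakenly, that they would give no help to a hydride-like loss of H8, when in fact they stabilise the positive charge that such a loss leaves behind. The hydroxyl hydrogen's transfer was expected to be the easy part, and it was expected to leave the cost of the skeletal change untouched. The forecaster thought the partly formed bonds would pay back only weakly for the partly broken ones. From this the forecaster concluded that the barrier should be very large. For the geometry, the forecaster pictured a new carbon-carbon bond that would be long and only partly made. The tertiary carbon-hydrogen bond should be stretched, with H8 expected roughly between C8 and C3. The forecaster judged that making and breaking would be about equally advanced, so that the transition state should be central.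

I turn to the saddle point. I begin with distances, and the calculation gives O5-H10 at 1.03 Å and C3-H8 at 1.17 Å and C8-C3 at 1.98 Å and O10-H10 at 1.56 Å and C3-C7 at 1.90 Å and C8-H8 at 1.42 Å at the transition state.

Distances alone do not tell me each bond's share of its change. I need bond orders, and a word on them: by bond order is meant the Wiberg bond order in the IAO basis, by charge the IAO charge, at B3LYP-D3(BJ)/def2-SVP on the data set's geometries. I take the oxygen-bound hydrogen H10. The calculation gives this: O10-H10 stands at 83% of its change in bond order at the transition state, and O5-H10 stands at 82% of its change in bond order. I set the two side by side: O10-H10 and O5-H10 are about equally far along at the transition state. Next the hydrogen H8. Here C8-H8 stands at 70% of its change in bond order at the transition state, and C3-H8 stands at 61% of its change in bond order. Then the carbon skeleton around C3. There C8-C3 stands at 43% of its change in bond order, and C3-C7 stands at 39% of its change in bond order. How do the hydrogen on oxygen and the skeleton compare? O5-H10 is further along than C8-C3 at the transition state, and at the transition state, O10-H10 is further along than C3-C7. And H8 against the skeleton? At the transition state, C8-H8 is further along than C8-C3, and at the transition state, C3-H8 is further along than C3-C7. One figure for the whole set: on average the several forming and breaking bonds stand at 63% of their change in bond order at the transition state.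

I also want the charges on the migrating carbon and its two partners. The calculation gives C3 with a charge of -0.10 e, C8 with a charge of 0.10 e and C7 with a charge of 0.31 e.

Now the energies. A convention before any number: what follows is electronic energy at B3LYP-D3/TZVP in the gas phase wherever nothing else is named, with each barrier counted from the reactant as the data set optimised it on its own. The energies are the RGD1 data set's own, at B3LYP-D3/TZVP; the set assigned the saddle point to this reaction with a trained classifier and reports no path followed from it at a DFT level; bond orders and charges are ours, at B3LYP-D3(BJ)/def2-SVP on the data set's geometries. The calculation gives a barrier of 79.4 kcal/mol in electronic energy at B3LYP-D3/TZVP in the gas phase (above the reactant as the data set optimised it on its own). Between the two sides it gives a reaction energy of -18.6 kcal/mol in electronic energy at B3LYP-D3/TZVP in the gas phase (between the molecules of the two sides, each as the data set optimised it on its own). For the way back it gives a 98.0 kcal/mol reverse barrier in electronic energy at B3LYP-D3/TZVP in the gas phase (above the product as the data set optimised it on its own).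

I go through the items one by one. On the barrier: the blind forecast of 78.0 kcal/mol for the barrier in electronic energy at B3LYP-D3/TZVP in the gas phase (above the reactant as the data set optimised it on its own) was 1.4 kcal/mol too low, which counts as a hit. On the new carbon-carbon bond: the blind forecast of 2.15 Å for C8-C3 at the transition state was 0.17 Å too long. On the tertiary carbon-hydrogen bond: the forecast of 1.40 Å for C8-H8 was 0.02 Å too short, which counts as a hit. On the position of the saddle point: the blind forecast that the transition state would be central does not hold: this is a late transition state.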